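The bonds to be made and broken are read from the reaction as drawn, `FC(F)[C:10]([CH:4]=[C:9]=[O:2])=[O:6].CS(=O)(=O)/[N:3]=[CH:5]/C>>CS(=O)(=O)[N:3]1[C:9](=[O:2])[CH:4]=[C:10](C(F)F)[O:6][C@H:5]1C`. As drawn, from left to right, this step is a [4+2] cycloaddition of an alpha-oxoketene with an imine to a 2,3-dihydro-1,3-oxazin-4-one. Two bonds form, O6-C5 and C9-N3, and each joins an atom of the one reactant to an atom of the other. No pair of bonded atoms comes apart. The reactant on the left is a ketene, with O2, C9 and C4 in its cumulated unit, and C4 carries a ketone carbonyl made up of C10 and O6, whose carbon bears a difluoromethyl group. Its partner is the imine of acetaldehyde, with its double bond between N3 and C5, a methanesulfonyl group on N3 and a methyl group on C5. The product side holds one molecule, and its ring runs through N3, C9, C4, C10, O6 and C5 with six members. O6-C10 drops to a single bond, C5-N3 drops to a single bond and C4-C9 drops to a single bond, while C10-C4 rises to a double bond. In the product C9 is the carbonyl carbon of an amide whose nitrogen is N3, and O6 is the oxygen of an enol ether, attached to C10 at the ring double bond. C5 is trigonal in the imine and a stereocentre in the product, and the drawing gives it one configuration. Each reaction energy is the difference between the separate, relaxed molecules of the two sides: what the product side has, less what the reactant side has; in this class two molecules become one; a single level serves throughout, B3LYP-D3(BJ)/def2-SVP in the gas phase, for geometries and harmonic frequencies too; free energies are for ideal gases at 298.15 K, each species at 1 atm. This step has an electronic reaction energy of -38.4 kcal/mol; in free energy it stands at -18.3 kcal/mol: a correction of +20.1 kcal/mol. Two molecules end as one, so free motion has turned into vibration: the entropy term alone comes to +16.1 kcal/mol; beside the entropy term stands +4.0 kcal/mol of zero-point energy and thermal enthalpy. Over 22,021 computed steps of every class in which two molecules become one (up to 28 non-hydrogen atoms), the corrections centre on a median of +18.1 kcal/mol, with four in five between +16.1 kcal/mol and +19.7 kcal/mol; so a step of no known class is estimated by its electronic reaction energy plus 18.1 kcal/mol, with 2.0 kcal/mol as the margin. The margin is too narrow for some kinds of joining, though, whose correction is only about 15 kcal/mol. Narrowed to this class (40 counted steps) the median correction is +20.2 kcal/mol and four in five fall between +19.5 kcal/mol and +21.1 kcal/mol; this step lies inside that range. On a further step of the class the estimate of the reaction energy in free energy is its electronic reaction energy plus 20.2 kcal/mol, give or take 0.9 kcal/mol (how far that range reaches from its median); the two margins come from how far the corrections scatter; the error of the level itself is in neither. The coarser rule, worked on this step, gives -20.3 kcal/mol where the calculation has -18.3 kcal/mol: 2.0 kcal/mol apart, inside the coarser rule's margin of 2.0 kcal/mol. By the class's median, -38.4 kcal/mol plus 20.2 kcal/mol, the estimate for this step is -18.2 kcal/mol: a gap of 0.1 kcal/mol to the computed -18.3 kcal/mol, inside the class's margin of 0.9 kcal/mol; of the two the class's rule lands nearer.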